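On the diene, `C[C:8]([CH:9]=[CH2:7])=[CH2:5]`, a methyl group stands on C8, one of the two inner carbons, and the other inner carbon, C9, carries a single hydrogen. The two ends of the diene, C5 and C7, are unsubstituted methylene carbons: C5 is doubly bonded to C8, and C7 is doubly bonded to C9. The alkene, `COC(=O)[C:6](Br)=[CH2:1]`, has two different ends as drawn. C1 is a plain methylene end. C6 holds a bromine atom and a methyl ester, with the ester's carbonyl carbon attached directly to C6, and it carries no hydrogen.

The whole change is written `C[C:8]([CH:9]=[CH2:7])=[CH2:5].COC(=O)[C:6](Br)=[CH2:1]>>COC(=O)[C@@:6]1(Br)[CH2:5][C:8](C)=[CH:9][CH2:7][CH2:1]1`. The new bond C7-C1 forms between the diene end next to C9 and the methylene end of the alkene. The new bond C5-C6 forms between the diene end next to the methyl-bearing carbon and the alkene carbon that holds bromine and ester. C9-C8 rises to a double bond. C7-C9 drops to a single bond, C8-C5 drops to a single bond, and C1-C6 drops to a single bond. At the transition state the reacting atoms form a ring of six atoms; the path is endo, with the diene s-cis.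

The product, `COC(=O)[C@@:6]1(Br)[CH2:5][C:8](C)=[CH:9][CH2:7][CH2:1]1`, is a cyclohexene, a six-membered carbon ring made up of C6, C5, C8, C9, C7 and C1. Its ring double bond lies between C8 and C9. The methyl group stays on C8, and C9 keeps its hydrogen. The bromine and the methyl ester both stay on C6, now a ring stereocentre. One ring methylene, C5, stands between C6 and C8.

This reaction's class has a card, which rests on 43 reactions of our own computing; each is, as drawn, a Diels-Alder reaction, and has a path that joins its two ends; all of them are computed here along the path that puts the dienophile's carbonyl, cyano or nitro group endo (under the diene, towards its two inner carbons) and places the carbon that bears it 1,3 to the diene's substituted carbon on the new ring, and pair a 2-substituted open-chain diene with a 1,1-disubstituted alkene. The level is ωB97M-V/def2-TZVP//B3LYP-D3(BJ)/def2-SVP in the gas phase, the energies are electronic, and a barrier counts from the separated molecules. The card's median barrier is 16.9 kcal/mol, and eight of ten of its barriers lie between 14.4 kcal/mol and 19.2 kcal/mol. As an estimate for a member left out, the median of the others has a mean absolute error of 1.6 kcal/mol; for 63% of the members it lies within two kcal/mol. For this reaction the estimate, the median of the other members, is 17.0 kcal/mol. The calculation gives a barrier of 16.4 kcal/mol. Among the card's barriers this one lies inside the span that holds eight of ten. At 0.6 kcal/mol too high, the estimate's miss is smaller than the card's mean error of 1.6 kcal/mol. At the saddle point, C7-C1 measures 1.98 Å to 2.11 Å in eight of ten of the card's reactions, 2.04 Å by the card's estimate and 2.04 Å in the calculation; C5-C6 measures 2.44 Å to 2.68 Å in eight of ten of the card's reactions, 2.56 Å by the card's estimate and 2.54 Å in the calculation. As judged by how far its bonds have changed, the saddle point is early.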